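In `COC(=O)[C@@H]1c2c(oc3cc(CO)[c:1]c(OC[CH:2]=[CH2:3])c3c2=O)OC=C[C@@H]1O>>COC(=O)[C@@H]1c2c(oc3cc(CO)[c:1]4c(c3c2=O)OC[CH:2][CH2:3]4)OC=C[C@@H]1O`, C1 is a carbon of the benzene ring with no hydrogen drawn on it. One neighbour of C1 bears the hydroxymethyl group, and the other bears the allyloxy group. C2 and C3 are the alkene carbons of that allyl group, and C3 is the terminal methylene end. The one new bond is C3-C1, which closes a six-membered ring, and C3-C2 falls to a single bond. The change drawn is a closure of a six-membered ring by an aryl radical at an allyl group.

The forecaster reasoned that a strong new carbon-carbon bond in place of a weak alkene pi bond would make the step strongly exothermic, so the transition state should be early and the barrier small. It reasoned that the short tether would have to twist for the alkene end to reach the in-plane radical orbital, and it judged that this would add a penalty to the barrier. The forecaster expected the forming bond to stay long at an early transition state, but it thought the tether would pull the atoms together somewhat.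

The optimised structure shows C3-C1 of length 2.29 Å at the transition state, and the alkene bond has C3-C2 measuring 1.35 Å in the transition state. The guess of 2.32 Å for C3-C1 ended up 0.03 Å too long. For comparison, the drawn alkene shows C3-C2 of length 1.32 Å at the reactant end of the path. The closed ring has C3-C1 measuring 1.51 Å at the product end of the path, alongside C3-C2 measuring 1.48 Å at the path's end.

The next question is the height of the step. The energies and geometries rest on the neural network potential OrbMol v2. Counting starts at the minimum on the reactant side, with gas-phase electronic energy. The calculation shows a barrier of 7.6 kcal/mol. The blind guess of 8.0 kcal/mol for the barrier lay 0.4 kcal/mol too high. The step closes with a reaction energy of -38.7 kcal/mol, from the first minimum to the last. The path was traced from a single initial conformer. The potential imitates ωB97M-V/def2-TZVPD.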